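`C/[CH:1]=[CH:12]/[CH2:2][O:9][c:8]1[cH:6][cH:11][c:3](C(F)F)[cH:4][cH:10]1>>C[C@H:1]([CH:12]=[CH2:2])[C@H:6]1[C:8](=[O:9])[CH:10]=[CH:4][C:3](C(F)F)=[CH:11]1`

`C/[CH:1]=[CH:12]/[CH2:2][O:9][c:8]1[cH:6][cH:11][c:3](C(F)(F)C(F)(F)F)[cH:4][cH:10]1>>C[C@@H:1]([CH:12]=[CH2:2])[C@@H:6]1[C:8](=[O:9])[CH:10]=[CH:4][C:3](C(F)(F)C(F)(F)F)=[CH:11]1`

The two reactions shown share their class: either one, taken from left to right as drawn, is a Claisen-type [3,3]-sigmatropic rearrangement of an allyl vinyl or allyl aryl ether, sulfide or amine.

The difluoromethyl member and the pentafluoroethyl member share one chain of reacting atoms, running C1, C12, C2, O9, C8, C6. On the left-hand side of each stands an ether: O9 links C2, the methylene end of a butenyl chain with its double bond between C12 and C1 and a methyl group on C1, to C8 of a benzene ring. On the right-hand side of each stands a ketone in a ring of six carbons, with the carbonyl at C8 and a branch on the neighbouring ring atom C6: C1 bears the methyl group and joins C12, and C12 and C2 form a terminal alkene. The right-hand side has the new bond C6-C1, and O9-C2 is gone. C8-O9 rises to a double bond. In the chain, C2-C12 rises to a double bond and C12-C1 drops to a single bond. In the ring, C6-C8 and C6-C11 drop to single bonds, and C11-C3 and C4-C10 rise to double bonds. The one changed group stands on C3 on both sides: a difluoromethyl group in the difluoromethyl member, a pentafluoroethyl group in the pentafluoroethyl member. C3 is itself an end of C11-C3, has C11 between it and C6, and lies across the ring from C8.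

At neither level is a structure relaxed again: reactants and products stand as optimised at B3LYP-D3(BJ)/def2-SVP; the four reaction energies are electronic energies, computed for the gas phase; either member's reaction energy is a difference between the reactant and the product, each at its lowest located minimum: right-hand side less left-hand side; lower means further towards the negative; at 1.0 kcal/mol or less apart, two reaction energies are too close to call.

Taken at B3LYP-D3(BJ)/def2-SVP, the reaction energy is 14.1 kcal/mol in the difluoromethyl member's case and 14.6 kcal/mol in the pentafluoroethyl member's, 0.5 kcal/mol from each other: no lower member is named.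

At ωB97M-V/def2-TZVP the reaction energy of the difluoromethyl member is 11.2 kcal/mol and that of the pentafluoroethyl member 12.8 kcal/mol; the difference comes to 1.6 kcal/mol, and the lower value belongs to the difluoromethyl member.

On paper, the pentafluoroethyl member's reaction forwards and the difluoromethyl member's backwards add up to an exchange, whose energy is the pentafluoroethyl member's reaction energy less the difluoromethyl member's.

The difluoromethyl member's reaction energy shifts by -2.9 kcal/mol between B3LYP-D3(BJ)/def2-SVP and ωB97M-V/def2-TZVP; the pentafluoroethyl member's shifts by -1.8 kcal/mol; the difference reads +0.5 kcal/mol at B3LYP-D3(BJ)/def2-SVP and +1.6 kcal/mol at ωB97M-V/def2-TZVP and so changes by 1.1 kcal/mol.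

Within the class (1,459 counted pairs from 1,490 reactions), this change of level shifts a reaction energy by 1.1 kcal/mol and the difference within a pair by 0.7 kcal/mol, median sizes; in eight pairs out of ten the difference changes by at most 1.5 kcal/mol; 1,071 pairs can be ranked at B3LYP-D3(BJ)/def2-SVP, and at ωB97M-V/def2-TZVP the ranking is unchanged in 929, reversed in 1 and lost, as too close, in 141; this pair is one of the pairs counted for the class.

In the case of one more pair from this class, the difference at B3LYP-D3(BJ)/def2-SVP is kept as the estimate at ωB97M-V/def2-TZVP, with 1.5 kcal/mol either way covering eight cases out of ten; the ranking is kept in 929 of 1,071 ranked pairs; one reaction energy alone shifts by 1.1 kcal/mol in the median, more than the 0.7 kcal/mol of a difference but short of double; agreement between the two settings is counted; the accuracy of either level is a separate matter.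

Carried over unchanged, this pair's difference would be off by 1.1 kcal/mol, within the 1.5 kcal/mol allowed; no ranking can be given at B3LYP-D3(BJ)/def2-SVP; at ωB97M-V/def2-TZVP the difluoromethyl member is the lower.

How often such an estimate holds was counted on some computed cases of the class; for further cases it may hold less often.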